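The forecaster could see the drawn structures, the list of bonds that change, the level of theory and the medium; it could see no energy, no length and no bond order. The reactant `N[C:7](=O)[CH2:3][CH:4](N)[OH:6]` carries an amide group whose carbon C7 is joined to the methylene carbon C3. C3 is joined in turn to C4, which bears an amino group and the hydroxyl oxygen O6. The products are `N[CH:4]=[CH2:3]` and `N[C:7](=O)[OH:6]`. To get there, C7-O6 forms, C3-C7 breaks and C4-O6 breaks, while C4-C3 rises to a double bond. The four atoms C3, C4, O6 and C7 close a ring of four at the transition state, and the hydroxyl group travels across it from one carbon to the other.

The forecaster reasoned that a four-membered ring is an awkward arrangement for a thermal fragmentation, so that the barrier should be high. It expected the substituents to soften this. The amino group on C4 was thought to feed its lone pair into C4 as the oxygen departs, and the carbonyl carbon was thought to accept the incoming oxygen readily. The forecaster held that the gas phase would offer nothing to support the charge separation that it pictured, and it guessed its barrier with both considerations in mind. For the geometry, the forecaster expected both breaking bonds to be stretched at the saddle point. It reasoned that a carbon-carbon bond should need the longer stretch, since the new pi system would take over only then. The forecaster judged that the breaking bonds would stand about midway and that the new bond would be partly made, so it expected a central transition state.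

The located saddle point has a single imaginary frequency of 425i cm-1. Its geometry shows 1.60 Å for C7-O6 and 1.67 Å for C3-C7 and 2.13 Å for C4-O6 at the transition state. For reference, the starting minimum has C3-C7 measuring 1.52 Å at the reactant end of the path and C4-O6 measuring 1.41 Å. A convention is needed for what follows: bond orders are Wiberg bond orders in the IAO basis and charges are IAO charges, at B3LYP-D3(BJ)/def2-SVP. By that measure the bond order of C3-C7 at the transition state, 0.74, is larger than that of C4-O6, 0.24. In terms of progress, C4-O6 has covered 75% of the way to its product bond order at the transition state, whereas C3-C7 has covered 24% of the way to its product bond order. For the new bond, C7-O6 has covered 64% of the way to its product bond order. Across the ring, on average the three forming and breaking bonds stand at 54% of their change in bond order. As for the sequence, along the path C4-O6 changes before C3-C7, and along the path the bonds change in one stage.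

The question of height comes next, and its convention is this: barriers are counted from the minimum at the reactant end of the path; unless something else is named they are given in electronic energy, in the gas phase, at ωB97M-V/def2-TZVP//B3LYP-D3(BJ)/def2-SVP. The calculation gives a barrier of 62.7 kcal/mol in electronic energy above the minimum at the reactant end of the path at ωB97M-V/def2-TZVP//B3LYP-D3(BJ)/def2-SVP in the gas phase. The choice of functional can be checked as well: on this one geometry the barrier in electronic energy above the minimum at the reactant end of the path in the gas phase comes to 63.7 kcal/mol at B3LYP-D3(BJ)/def2-SVP, 64.9 kcal/mol at M06-2X/def2-TZVP and 62.7 kcal/mol at ωB97M-V/def2-TZVP. The fragmentation itself comes with a reaction energy of 6.9 kcal/mol in electronic energy between the minima at the two ends of the path at ωB97M-V/def2-TZVP//B3LYP-D3(BJ)/def2-SVP in the gas phase.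

The verdicts can now be taken item by item. On the height, the blind forecast of 46.0 kcal/mol for the barrier in electronic energy above the minimum at the reactant end of the path at ωB97M-V/def2-TZVP//B3LYP-D3(BJ)/def2-SVP in the gas phase came out 16.7 kcal/mol too low. On the carbon-carbon distance, the blind forecast of 2.10 Å for C3-C7 at the transition state came out 0.43 Å too long. On the carbon-oxygen distance, the forecast of 2.00 Å for C4-O6 came out 0.13 Å too short, which counts as a hit. On the place of the saddle point along the path, the blind forecast that the transition state would be central holds: the saddle point is central.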